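`C[C:4](=[O:8])[N-:5][N+:1]#[C:2]c1ccc(Br)cc1`

Two groups flank the reacting atoms as drawn. An acetyl group stands at one end: its carbonyl carbon C4 carries a methyl group and the doubly bonded oxygen O8. A para-bromophenyl group stands at the other end, bonded to C2 through one ring carbon. The reaction as drawn is `C[C:4](=[O:8])[N-:5][N+:1]#[C:2]c1ccc(Br)cc1>>C[c:4]1[o:8][c:2](-c2ccc(Br)cc2)[n:1][n:5]1`. As drawn, from left to right, this step is a ring closure of an N-acyl nitrile imine to a 1,3,4-oxadiazole.

What is the reactant? It is one open chain, with no ring other than the benzene ring of the aryl group. C4 is bonded to N5, N5 to N1 and N1 to C2. N5 bears a formal negative charge and carries no hydrogen. N1 bears a formal positive charge and is triple-bonded to C2. The two charges cancel, so the molecule is neutral overall. C2 has two neighbours, N1 and the aryl carbon, and N1 has two, C2 and N5.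

Which bond is new? The chain O8, C4, N5, N1, C2 has O8 at one end and C2 at the other, and C2-O8 forms between those two atoms. It is the one bond that forms in this step, and no bond breaks.

What becomes of the bonds already present? C4-O8 drops to a single bond. N5-C4 rises to a double bond. C2-N1 drops from a triple to a double bond. N1 and N5 stay joined by their single bond.

What does the product hold that the reactant lacks? It holds a five-membered ring of one oxygen, two nitrogens and two carbons, closed through O8, with no formal charge on any atom. C2 now bears O8 beside the aryl group, and C4 bears O8 beside the methyl group. N1 and N5 carry no substituent outside the ring.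

The geometries come from B3LYP-D3(BJ)/def2-SVP; the barriers, electronic energies in the gas phase, count from the reactant at its lowest located minimum. Between B3LYP-D3(BJ)/def2-SVP and ωB97M-V/def2-TZVP this step's barrier moves by -1.6 kcal/mol: from 5.9 kcal/mol to 4.3 kcal/mol. For that change the class's median is -1.6 kcal/mol over 97 steps computed alike; eight of ten lie between -2.3 kcal/mol and -1.4 kcal/mol; this step lies inside that span. What to allow for on a next step of this class computed alike: 0.7 kcal/mol around the barrier at B3LYP-D3(BJ)/def2-SVP with the class's median added, as in eight of ten or more of these steps. On this step itself 5.9 kcal/mol with the median added gives 4.3 kcal/mol, 0.0 kcal/mol from the 4.3 kcal/mol at ωB97M-V/def2-TZVP: within that allowance; without the median added the miss is 1.6 kcal/mol; this step is itself among the 97 steps counted.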